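In `CC(C)O[C:2](=[O:6])[CH:1]=[C:5]=[O:4]`, the central ketene carbon C5 carries O4 and is doubly bonded to C1; C1 bears one hydrogen and is joined to the ester carbon C2, which holds the carbonyl oxygen O6 and an isopropoxy group. In `C[C:10](=[O:9])C(F)F`, the carbonyl carbon C10 bears a methyl group and a difluoromethyl group, and its carbonyl oxygen is O9. The reaction as drawn is `CC(C)O[C:2](=[O:6])[CH:1]=[C:5]=[O:4].C[C:10](C(F)F)=[O:9]>>CC(C)O[C:2]1=[CH:1][C:5](=[O:4])[O:9][C@@:10](C)(C(F)F)[O:6]1`. The step drawn here, read from left to right, is a [4+2] cycloaddition of an alpha-oxoketene with a carbonyl compound to a 1,3-dioxin-4-one.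

The ketene molecule supplies the four-atom chain O6, C2, C1 and C5, and the ketone supplies the two-atom unit C10 and O9. Two bonds form between the molecules: O6-C10 joins the ester carbonyl oxygen to the ketone carbon, and C5-O9 joins the ketene carbon to the ketone oxygen. Four drawn bonds change order within the molecules. O6-C2 drops to a single bond, C1-C5 drops to a single bond, and C10-O9 drops to a single bond, while C2-C1 rises to a double bond. The hydrogen on C1 and the isopropoxy group on C2 stay on the atoms that carry them in the ketene molecule.

What is new in `CC(C)O[C:2]1=[CH:1][C:5](=[O:4])[O:9][C@@:10](C)(C(F)F)[O:6]1` is a six-membered ring of O6, C2, C1, C5, O9 and C10. C10 now bears two ring oxygens, O6 and O9, along with its methyl and difluoromethyl groups, and it is drawn as a stereocentre with a defined configuration. C5 now bears the ring oxygen O9 and the carbonyl oxygen O4. C2 now bears the ring oxygen O6 and the isopropoxy group.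

Gas phase, electronic energies, barriers from the complex of the two partners; the geometries come from B3LYP-D3(BJ)/def2-SVP. Counted from the separated molecules this step's barrier at B3LYP/def2-SVP is 6.5 kcal/mol: the two first bind to a complex 2.4 kcal/mol below them, and it is from that complex that the climb to the saddle point starts; so the barriers here count from it. The depth of the complex is no sharp number here: in a double-zeta basis close partners borrow each other's basis functions, and that lowers both the complex and the transition state by a few kcal/mol against the separated molecules. Between B3LYP/def2-SVP and B3LYP-D3(BJ)/def2-SVP this step's barrier moves by -1.5 kcal/mol: from 8.9 kcal/mol to 7.4 kcal/mol. Its class, 248 steps computed alike, has a median of -0.7 kcal/mol for that change, with eight of ten from -1.7 kcal/mol to +1.4 kcal/mol: this step lies inside that span. In eight of ten or more of these steps the class's median, added to the barrier at B3LYP/def2-SVP, gave the barrier at B3LYP-D3(BJ)/def2-SVP to within 2.1 kcal/mol: on a next step of the class computed alike allow for that much. On this step itself 8.9 kcal/mol with the median added gives 8.2 kcal/mol, 0.8 kcal/mol from the 7.4 kcal/mol at B3LYP-D3(BJ)/def2-SVP: within that allowance; with nothing added the two barriers lie 1.5 kcal/mol apart; this step is one of the 248 steps counted.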